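Question: which bonds change between the named atoms in `FC(F)c1cccc[n:5]1.Clc1ccc([C:9](=[O:8])[O:6][OH:4])cc1>>FC(F)c1cccc[n+:5]1[O-:4].Clc1ccc([C:9]([OH:8])=[O:6])cc1`, and how high is the barrier of this step?

The reacting atom of the pyridine `FC(F)c1cccc[n:5]1` is N5, the nitrogen of a ring of six atoms. N5 carries no hydrogen and no formal charge, and it is bonded to two ring carbons: one of them bears the difluoromethyl group, a carbon with two fluorines and a hydrogen, and the other bears a hydrogen. The peracid `Clc1ccc([C:9](=[O:8])[O:6][OH:4])cc1` has its reacting atoms in one group. C9 is attached to a benzene ring that carries chlorine at the para position, and it holds the carbonyl oxygen O8 by a double bond and O6 by a single bond. O6 is joined to O4 in a peroxide link, and O4, the outer oxygen of that link, bears H4.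

As drawn, from left to right, this step is an oxidation of a pyridine at nitrogen to its N-oxide by a peracid.

At N5 the new bond goes to O4: N5-O4 forms and O4-O6 breaks. O4-H4 breaks as well, and H4-O8 forms at the carbonyl oxygen. C9-O8 drops to a single bond, and O6-C9 rises to a double bond. In `[O-:4][n+:5]1ccccc1C(F)F` the new bond joins N5 to O4, with a formal positive charge on N5 and a formal negative charge on O4. The other product, `[O:6]=[C:9]([OH:8])c1ccc(Cl)cc1`, is a carboxylic acid in which O8 bears the former H4 and O6 is the carbonyl oxygen.

In the steps of this class two molecules meet at the saddle point; either barrier is a height above the separated molecules; energies, harmonic frequencies and geometries are from B3LYP-D3(BJ)/def2-SVP, each gas ideal, 1 atm, 298.15 K. To reach a free energy of activation the electronic barrier is corrected for zero-point energy, for thermal enthalpy and, through minus the temperature times its change, for entropy. A correction of +10.7 kcal/mol leads from this step's barrier of 11.5 kcal/mol in electronic energy to 22.2 kcal/mol in free energy. +10.9 kcal/mol is the entropy term by itself: where two molecules moved and turned freely, one unit does so at the saddle point, and the rest has become vibration. Counted over 58 of the class's steps, the correction has a median of +10.2 kcal/mol; the middle four fifths reach from +9.7 kcal/mol to +12.4 kcal/mol; the step told here lies inside that range. With only the electronic barrier of a further step in hand: add 10.2 kcal/mol, keep 2.2 kcal/mol as margin; at least four of five counted steps lay inside. The rule's answer for this step is 21.7 kcal/mol, the calculated barrier 22.2 kcal/mol; they part by 0.5 kcal/mol: inside the margin. With the geometries unchanged, a better level, ωB97M-V/def2-TZVP, gives this step an electronic barrier of 22.4 kcal/mol.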